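Notes to self, groups on the reacting atoms to begin with. In the bicycle `O=[N+]([O-])[C@H]1[C@H](C2CC2)[C@:4]2(C3CC3)[N:7]=[N:5][C@H:2]1[N:9]=[N:3]2`, C4 carries a cyclopropyl group and C2 carries a hydrogen. The carbon next to C4 holds a second cyclopropyl group, and the carbon next to C2 holds the nitro group. Those two neighbours are bonded to each other, so they make a two-carbon bridge between C4 and C2. The other two bridges are nitrogen pairs: N7 doubly bonded to N5, and N9 doubly bonded to N3. C4 is bonded to N7 and N3, and C2 to N5 and N9. Every ring of the bicycle has six members.

The step as drawn: `O=[N+]([O-])[C@H]1[C@H](C2CC2)[C@:4]2(C3CC3)[N:7]=[N:5][C@H:2]1[N:9]=[N:3]2>>O=[N+]([O-])[C@H]1[C@H](C2CC2)[C:4](C2CC2)=[N:7][N:5]=[CH:2]1.[N:3]#[N:9]`. As drawn, from left to right, this step is a retro-Diels-Alder loss of dinitrogen from the bridged adduct of an azine and an alkene or allene. Reading the two sides against each other, C2-N9 and N3-C4 break, and N9 and N3 leave as `N#N`. Both breaking bonds run from a bridgehead carbon into the same nitrogen bridge. C2-N5 rises to a double bond, C4-N7 rises to a double bond, and N7-N5 drops to a single bond. The ring left behind, `O=[N+]([O-])[C@@H]1C=NN=C(C2CC2)[C@H]1C1CC1`, has six members and keeps both cyclopropyl groups and the nitro group.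

Still open: where the transition state lies on the path, how high it stands, and in what order the two breaking bonds go.

Conventions for these notes: unless the sentence names something else, read every energy as electronic energy at B3LYP-D3(BJ)/def2-SVP in the gas phase and every barrier as measured from the minimum at the reactant end of the path. Also, by bond order is meant the Wiberg bond order in the IAO basis.

The two bonds to watch are C2-N9 and N3-C4. For this pair, 2% of the way along the stretch of the path in which the bonds change, the electronic energy at B3LYP-D3(BJ)/def2-SVP in the gas phase lies 1.6 kcal/mol above the minimum at the reactant end of the path; C2-N9 measures 1.53 Å (bond order 0.90), N3-C4 measures 1.56 Å (0.87).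

Where does the transition state lie? The transition state comes at 27% of the stretch of the path in which the bonds change.

How high does that point stand? The calculation gives a barrier of 7.2 kcal/mol at B3LYP-D3(BJ)/def2-SVP in the gas phase, in electronic energy, above the minimum at the reactant end of the path. Right beside it stands a barrier of 10.2 kcal/mol at ωB97M-V/def2-TZVP//B3LYP-D3(BJ)/def2-SVP in the gas phase, in electronic energy, above the minimum at the reactant end of the path.

How far have the two breaking bonds come at that point? At the transition state the two breaking bonds stand, on average, at 39% of their change in bond order; under 40% counts as early and over 60% as late, so it is early; the per cent of the stretch measures something else, the place on the way.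

Do C2-N9 and N3-C4 go one after the other, or do they go in the same stretch of the path? Along the path N3-C4 and C2-N9 change together. At the transition state, N3-C4 and C2-N9 are about equally far along. Bond by bond, C2-N9 has made half of its change by 34% of the stretch of the path in which the bonds change, and N3-C4 has made half of its change by 33% of that stretch. The path has a single stage.

One more look at C2-N9 and N3-C4. Next on the path, 51% of the way along the stretch of the path in which the bonds change, the electronic energy at B3LYP-D3(BJ)/def2-SVP in the gas phase lies 1.8 kcal/mol below the minimum at the reactant end of the path; C2-N9 measures 2.05 Å (bond order 0.25), N3-C4 measures 2.04 Å (0.24). From the point at 51% of that stretch the energy has 36.1 kcal/mol yet to fall to the minimum at the product end of the path. This step has a reaction energy of -37.9 kcal/mol at B3LYP-D3(BJ)/def2-SVP in the gas phase, in electronic energy, between the minima at the two ends of the path.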